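What happens, bond by bond, in the step `FC(F)(F)/[CH:2]=[CH:3]/[CH:4]=[CH2:6].O=C[C:9](Br)=[CH2:7]>>O=C[C@@:9]1(Br)[C@H:2](C(F)(F)F)[CH:3]=[CH:4][CH2:6][CH2:7]1`, and how high is its barrier? As drawn, from left to right, this step is a Diels-Alder reaction. Two bonds have to be made, C6-C7 and C2-C9; no bond breaks, and every atom of both molecules stays in the product. C6-C4 drops to a single bond, C3-C2 drops to a single bond and C7-C9 drops to a single bond, while C4-C3 rises to a double bond. The diene `[CH2:6]=[CH:4]/[CH:3]=[CH:2]/C(F)(F)F` is a chain of four carbons, C2, C3, C4 and C6, with double bonds at C3-C2 and C6-C4 and a single bond at C4-C3. C6 is a methylene end with two hydrogens. C2, at the other end of the chain, bears one hydrogen and a trifluoromethyl group. The partner `[CH2:7]=[C:9](Br)C=O` holds the double bond C7-C9. C7 is a methylene end with two hydrogens. C9 bears no hydrogen; its substituents are a bromine atom and a formyl group, whose carbon-oxygen double bond stays as drawn. At the saddle point the reacting atoms form a ring of six atoms, and the shape is exo, with the formyl group s-cis to the double bond C7-C9. The product `O=C[C@:9]1(Br)[CH2:7][CH2:6][CH:4]=[CH:3][C@H:2]1C(F)(F)F` contains a new six-membered carbon ring, with C4-C3 as its one double bond and C6 and C7 as neighbouring methylene groups. C2 keeps its hydrogen and trifluoromethyl group, C9 keeps its bromine atom and formyl group, and both are drawn as stereocentres. Electronic energies in the gas phase, barriers from the separated molecules; both levels on geometries from B3LYP-D3(BJ)/def2-SVP. Between B3LYP/def2-SVP and B3LYP-D3(BJ)/def2-SVP this step's barrier moves by -10.4 kcal/mol: from 19.8 kcal/mol to 9.4 kcal/mol. The 3,831 steps of its class computed alike show -10.5 kcal/mol in the median for that change, eight of ten between -12.3 kcal/mol and -9.0 kcal/mol: this step lies inside that span. The barrier at B3LYP/def2-SVP with the class's median added came within 1.8 kcal/mol of the barrier at B3LYP-D3(BJ)/def2-SVP in eight of ten or more of these steps: allow for as much on a next step of the class. For this step too the sum came within the allowance: 9.3 kcal/mol, 0.1 kcal/mol from its barrier at B3LYP-D3(BJ)/def2-SVP. This step's barrier is better taken from ωB97M-V/def2-TZVP, which on the same geometries gives 18.2 kcal/mol.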